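`C/[N+:5]([CH2-:4])=[CH:1]/[C:8](C)=O.C1COC([C:6]#[CH:2])O1`

One change separates these two reactions: the group on C6 of the alkyne. In the 1,3-dioxolan-2-yl member, C6 is bonded directly to the ring carbon between the two oxygens of the dioxolane. The reaction as drawn is `C/[N+:5]([CH2-:4])=[CH:1]/[C:8](C)=O.C1COC([C:6]#[CH:2])O1>>C[N:5]1[CH2:4][CH:2]=[C:6](C2OCCO2)[C@@H:1]1[C:8](C)=O`. In the (methoxycarbonyl)methyl member, the alkyne is `[CH:2]#[C:6]CC(=O)OC`: C6 carries a methylene, and the ester group sits on that methylene. The other reactant, `[CH2-]/[N+](C)=C\C(C)=O`, is the same in both.

Reading the drawing: C4 is the methylene end with the formal negative charge, N5 carries the formal positive charge and a methyl group, and C1 carries the acetyl group through C8. Two bonds form, C1-C6 and C4-C2. C6-C2, drawn triple in the alkyne, is drawn double in the product, and C1-N5 goes from double to single. The varied group therefore stands right on an atom that gains a bond, and C2, the atom next to it, gains the other new bond.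

Open questions. What barrier does each member have? How far has each new bond come at the transition state? What charge sits on C6 there? Where does each path end?

Energies now, and the convention for all of them: unless something else is named, an energy here is an electronic energy at ωB97M-V/def2-TZVP on geometries from B3LYP-D3(BJ)/def2-SVP in the gas phase and a barrier is counted from the complex of the two partners. Across the pair, from the (methoxycarbonyl)methyl member to the 1,3-dioxolan-2-yl member the barrier in electronic energy above the complex of the two partners at ωB97M-V/def2-TZVP//B3LYP-D3(BJ)/def2-SVP in the gas phase goes down by 4.8 kcal/mol, from 14.7 kcal/mol to 9.9 kcal/mol.

On to the two transition states, and the convention for the bond and charge language: bond orders are Wiberg bond orders in the IAO basis and charges are IAO charges, at B3LYP-D3(BJ)/def2-SVP. Start with C1-C6, the new bond at the carbon that carries the group. The two members are about the same in the share of its change in bond order that C1-C6 has made, the charge on C1, the charge on C4 and the charge on C2, all at the transition state.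

Now C6 itself, the atom bearing the varied group. What charge does it have in each member? The charge on C6 at the transition state of the 1,3-dioxolan-2-yl member, -0.10 e, is more negative than that at the transition state of the (methoxycarbonyl)methyl member, -0.04 e.

The other new bond, C4-C2, ends on the neighbour of C6. How far has it come? C4-C2 stands at 26% of its change in bond order at the transition state of the 1,3-dioxolan-2-yl member, and C4-C2 stands at 31% of its change in bond order at the transition state of the (methoxycarbonyl)methyl member. As for the place of the saddle point along the path, the transition state is early in both members.

Then the far end of the path, where both products have the new ring and the group still on C6. The reaction energy in electronic energy between the minima at the two ends of the path at ωB97M-V/def2-TZVP//B3LYP-D3(BJ)/def2-SVP in the gas phase for the 1,3-dioxolan-2-yl member, -65.3 kcal/mol, is lower than that for the (methoxycarbonyl)methyl member, -58.4 kcal/mol.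

Back to the barriers once again, this time from the method used for the geometries. For the dioxolane case the calculation has a barrier of 8.5 kcal/mol in electronic energy above the complex of the two partners at B3LYP-D3(BJ)/def2-SVP in the gas phase for the 1,3-dioxolan-2-yl member. Beside it stands a barrier of 13.3 kcal/mol in electronic energy above the complex of the two partners at B3LYP-D3(BJ)/def2-SVP in the gas phase for the (methoxycarbonyl)methyl member.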